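In `C[C:7]([O:2][C@@H:4](c1ccc(F)cc1)[CH:3]=[CH2:1])=[NH:5]>>C[C:7](=[O:2])[NH:5][CH2:1]/[CH:3]=[CH:4]\c1ccc(F)cc1`, a fluorophenyl ring sits on C4 and a methyl group on C7. C4 is bonded to O2 and to C3, and C3 carries the terminal methylene carbon C1. C7 joins O2 to N5, which carries one hydrogen.

Which bonds change? N5-C1 forms and O2-C4 breaks. C3-C1 drops to a single bond and C4-C3 rises to a double bond. N5-C7 drops to a single bond and C7-O2 rises to a double bond. At the transition state the reacting atoms form a ring of six atoms, and its shape is a chair. As drawn, from left to right, this step is a [3,3]-sigmatropic rearrangement of an allylic imidate to an amide (the Overman type).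

What would one expect from these structures? The forecaster reasoned that the breaking bond at C4 is benzylic, so C4 should carry partial positive charge that the ring can spread. It reasoned that this should lower the barrier. It also reasoned that the cis alkene in the product should force the ring into a pseudo-axial place at C4, at some cost. The forecaster expected the two effects to partly cancel. For the overall energy, the forecaster reasoned that turning an imidate into an amide should be strongly downhill. It expected the alkene to gain by moving inward into conjugation with the ring, and it expected the cis arrangement to forfeit part of that gain.

How high is the barrier? Unless something else is named, barriers are counted from the reactant at its lowest located minimum and given in electronic energy, in the gas phase, at ωB97M-V/def2-TZVP//B3LYP-D3(BJ)/def2-SVP. For this step the calculation finds a barrier of 40.7 kcal/mol above the reactant at its lowest located minimum, in electronic energy at ωB97M-V/def2-TZVP//B3LYP-D3(BJ)/def2-SVP in the gas phase. The blind forecast of 27.0 kcal/mol for the barrier in electronic energy above the reactant at its lowest located minimum at ωB97M-V/def2-TZVP//B3LYP-D3(BJ)/def2-SVP in the gas phase was 13.7 kcal/mol too low.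

What do other kinds of energy make of the same saddle point? Zero-point energy comes in next, with a barrier of 39.8 kcal/mol above the reactant at its lowest located minimum, in electronic energy with zero-point energy at ωB97M-V/def2-TZVP//B3LYP-D3(BJ)/def2-SVP in the gas phase. Enthalpy brings a barrier of 39.3 kcal/mol above the reactant at its lowest located minimum, in enthalpy at ωB97M-V/def2-TZVP//B3LYP-D3(BJ)/def2-SVP in the gas phase. Free energy then shows a barrier of 41.5 kcal/mol above the reactant at its lowest located minimum, in free energy (harmonic, 1 atm) at ωB97M-V/def2-TZVP//B3LYP-D3(BJ)/def2-SVP in the gas phase. The treatment of low modes after Grimme gives each vibration an entropy between that of a harmonic oscillator and that of a free rotor, closer to the rotor the softer the vibration, and it leaves zero-point energy and enthalpy harmonic. That treatment yields a barrier of 40.8 kcal/mol above the reactant at its lowest located minimum, in free energy (low modes after Grimme, 1 atm) at ωB97M-V/def2-TZVP//B3LYP-D3(BJ)/def2-SVP in the gas phase. The other standard state gives a barrier of 41.5 kcal/mol above the reactant at its lowest located minimum, in free energy (harmonic, 1 M) at ωB97M-V/def2-TZVP//B3LYP-D3(BJ)/def2-SVP in the gas phase. With the low modes treated in the same way, it gives a barrier of 40.8 kcal/mol above the reactant at its lowest located minimum, in free energy (low modes after Grimme, 1 M) at ωB97M-V/def2-TZVP//B3LYP-D3(BJ)/def2-SVP in the gas phase.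

What does the level of theory do? With the saddle point and the minima on both sides kept as optimised at B3LYP-D3(BJ)/def2-SVP, the barrier in electronic energy above the reactant at its lowest located minimum in the gas phase comes to 34.1 kcal/mol at B3LYP-D3(BJ)/def2-SVP, 41.1 kcal/mol at M06-2X/6-31G(d), 36.9 kcal/mol at PBE0-D3(BJ)/def2-TZVP and 40.7 kcal/mol at ωB97M-V/def2-TZVP. Two of these levels can be set against the one that made the geometries. Going from B3LYP-D3(BJ)/def2-SVP to M06-2X/6-31G(d)//B3LYP-D3(BJ)/def2-SVP, in electronic energy in the gas phase, raises the barrier, counted from the reactant at its lowest located minimum, by 7.0 kcal/mol. Going from B3LYP-D3(BJ)/def2-SVP to PBE0-D3(BJ)/def2-TZVP//B3LYP-D3(BJ)/def2-SVP, in electronic energy in the gas phase, raises the barrier, counted from the reactant at its lowest located minimum, by 2.8 kcal/mol.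

And the medium? Acetonitrile comes up in two continuum models. At B3LYP-D3(BJ)/def2-SVP, in electronic energy, a conductor-like polarizable continuum model of acetonitrile in place of the gas phase lowers the barrier, counted from the reactant at its lowest located minimum, by 1.2 kcal/mol. At B3LYP-D3(BJ)/def2-SVP, in electronic energy, the SMD (solvation model based on density) continuum model of acetonitrile in place of the gas phase lowers the barrier, counted from the reactant at its lowest located minimum, by 1.2 kcal/mol. Toluene comes up in the same two. At B3LYP-D3(BJ)/def2-SVP, in electronic energy, a conductor-like polarizable continuum model of toluene in place of the gas phase moves the barrier, counted from the reactant at its lowest located minimum, by 0.6 kcal/mol: the two values count as about the same. At B3LYP-D3(BJ)/def2-SVP, in electronic energy, the SMD (solvation model based on density) continuum model of toluene in place of the gas phase moves the barrier, counted from the reactant at its lowest located minimum, by 0.8 kcal/mol: the two values count as about the same.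

Where does the step lead? The step has a reaction energy of -17.8 kcal/mol between the reactant and the product, each at its lowest located minimum, in electronic energy at ωB97M-V/def2-TZVP//B3LYP-D3(BJ)/def2-SVP in the gas phase. The blind forecast of -17.0 kcal/mol for the reaction energy in electronic energy between the reactant and the product, each at its lowest located minimum at ωB97M-V/def2-TZVP//B3LYP-D3(BJ)/def2-SVP in the gas phase was 0.8 kcal/mol too high, which counts as a hit. The path shows a reaction energy of -28.8 kcal/mol between the minima at the two ends of the path, in electronic energy at ωB97M-V/def2-TZVP//B3LYP-D3(BJ)/def2-SVP in the gas phase. It also shows a reaction energy of -32.0 kcal/mol between the minima at the two ends of the path, in electronic energy at B3LYP-D3(BJ)/def2-SVP in the gas phase.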